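Start with the groups on the reacting atoms in `C/[N:9]=[N+:8](\C)[N-:7]C(=O)C(F)F.FC(F)[C:2]#[CH:4]>>C[N:9]1[N:8](C)[N:7](C(=O)C(F)F)[C:2](C(F)F)=[CH:4]1`. The left-hand partner is a chain of three nitrogens. N9, at one end of the chain, carries a methyl group and is drawn with a double bond to N8. N8, the middle atom, carries the second methyl group and a formal plus charge. N7, at the other end, carries a formal minus charge and the difluoroacetyl group, attached through its carbonyl carbon. The other partner is a terminal alkyne: C4 carries one hydrogen, C2 carries the difluoromethyl group, and a triple bond joins the two carbons.

Now read across the arrow. The two ends of the nitrogen chain meet the two ends of the triple bond. N9, the end with the methyl group, bonds to C4, the carbon with the hydrogen. N7, the end with the difluoroacetyl group, bonds to C2, the carbon with the difluoromethyl group. N9-C4 forms and N7-C2 forms in the same step, while N9-N8 drops to a single bond and C4-C2 drops to a double bond. The product has a ring of five atoms, three nitrogens in a row and two carbons, and both formal charges are gone. Each ring atom keeps its group, and the two fluorinated groups end up on neighbouring ring atoms, N7 and C2.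

At the saddle point the reacting atoms form a ring of five atoms, the three nitrogens and the two alkyne carbons. How high is the barrier of this step?

Each number in a solvent rests on single points at the gas-phase geometries, in electronic energy at B3LYP-D3(BJ)/def2-SVP, and is set against the gas phase; the barrier is counted from the complex of the two partners; up to 0.5 kcal/mol counts as about the same. The calculation gives a barrier of 12.1 kcal/mol in the gas phase. The conductor-like model raises the barrier by 1.0 kcal/mol in acetonitrile and raises it by 0.6 kcal/mol in toluene. SMD raises the barrier by 0.8 kcal/mol in acetonitrile and raises it by 0.3 kcal/mol in toluene: the second counts as about the same as in the gas phase. For each solvent the two continuum models, the conductor-like one and SMD, give barriers within 0.5 kcal/mol of each other. Charges are IAO charges. The labelled atoms are the chain nitrogens N9, N8 and N7 and the alkyne carbons C2 and C4; at them N9-C4 and N7-C2 form, N9-N8 drops to a single bond, C4-C2 drops to a double bond, and N8-N7 is drawn single on both sides of the arrow. Signs aside, the labelled atoms bear 0.23 e less charge at the transition state than at the reactant end of the path. Take 100 steps computed alike whose labelled atoms bear over 0.10 e less charge, signs aside, at the transition state: acetonitrile in the conductor-like model lowers the barrier in 31 of them, leaves it about the same in 36 and raises it in 33; this step is among the 33 with the higher barrier; in SMD acetonitrile raises this step's barrier.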